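The groups on and next to the reacting atoms can be read straight off the drawing: `C/C(c1ccco1)=[C:9]1/[CH2:2][C:5](=O)[O:7]1>>CC(c1ccco1)=[C:9]=[O:7].O=[C:5]=[CH2:2]`. The reactant has a four-membered ring, and going round it the atoms are C9, C2, C5 and O7, with O7 closing back onto C9. C9 carries no hydrogen. Besides its two ring bonds, to C2 and O7, it has a double bond to a carbon outside the ring, and that carbon bears a methyl group and a furan ring, joined through the furan carbon next to the furan oxygen. C2 is a plain methylene with two hydrogens and no other group. C5 is the carbonyl carbon of the lactone, and its doubly bonded oxygen stands outside the ring. O7 is the ring oxygen, bonded only to C5 and C9.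

The step drawn here, read from left to right, is a [2+2] cycloreversion of a 4-alkylidene beta-lactone to two ketenes.

Two ring bonds break, C2-C9 and C5-O7, and these two share no atom. The ring therefore comes apart into two pairs of neighbours: C2 stays with C5, and C9 stays with O7. In the pair from the carbonyl end, C2-C5 rises to a double bond, which gives `[CH2:2]=[C:5]=O`, where C5 now bears two double bonds and C2 keeps its two hydrogens. In the other pair, O7-C9 rises to a double bond, which gives `CC(=[C:9]=[O:7])c1ccco1`, where C9 now bears two double bonds, one to O7 and one to the carbon with the methyl group and the furan ring.

Geometries from B3LYP-D3(BJ)/def2-SVP; on them electronic energies in the gas phase, barriers from the reactant at its lowest located minimum. 47.6 kcal/mol at B3LYP/def2-SVP, 46.2 kcal/mol at B3LYP-D3(BJ)/def2-SVP: this step's barrier moves by -1.4 kcal/mol between the two. Among the 42 steps of its class computed alike the median move is -1.3 kcal/mol; between -1.9 kcal/mol and -1.0 kcal/mol lie eight of ten: this step lies inside that span. The barrier at B3LYP/def2-SVP with the class's median added came within 0.6 kcal/mol of the barrier at B3LYP-D3(BJ)/def2-SVP in eight of ten or more of these steps: allow for as much on a next step of the class. For this step too the sum came within the allowance: 46.3 kcal/mol, 0.1 kcal/mol from its barrier at B3LYP-D3(BJ)/def2-SVP; with nothing added the two barriers lie 1.4 kcal/mol apart; this step is one of the 42 steps counted.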